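Start with the groups at the reacting carbons of the step `CC[C@H]1[C@H](C)[C@@H:2]2[N:7]=[N:8][C@@:5]1(C)[N:4]=[N:3]2>>CC[C@H]1[C@H](C)[CH:2]=[N:7][N:8]=[C:5]1C.[N:3]#[N:4]`: C2 carries a hydrogen and C5 a methyl group, the saturated carbon bonded to C2 carries a methyl group, and the saturated carbon bonded to C5 carries an ethyl group. As drawn, from left to right, this step is a retro-Diels-Alder loss of dinitrogen from the bicyclic adduct of an azine and an alkene. The reactant `CC[C@H]1[C@H](C)[C@H:2]2[N:3]=[N:4][C@:5]1(C)[N:8]=[N:7]2` has C2 and C5 as its bridgeheads, joined by three two-atom bridges: N3 and N4, N7 and N8, and the two saturated carbons that bear those methyl and ethyl groups. N3 and N4 carry no substituent, and neither do N7 and N8. C2 and C5 are both stereocentres in the reactant. On the product side stand two molecules. One is `CC[C@@H]1[C:5](C)=[N:8][N:7]=[CH:2][C@H]1C`, a six-membered ring of C2, N7, N8, C5 and the two saturated carbons, with its two nitrogens side by side. The other is `[N:3]#[N:4]`, dinitrogen, made of N3 and N4 alone. Two bonds break, C5-N4 and N3-C2, and no new pair of atoms is joined. C5-N8 rises to a double bond, C2-N7 rises to a double bond, and N7-N8 drops to a single bond. N4-N3, a double bond in the reactant, is a triple bond in dinitrogen. The two levels differ in how the energy is computed, not in the structures: the geometries are those of B3LYP-D3(BJ)/def2-SVP; reaction energies are differences between the separate, relaxed molecules of the two sides; the comparison is of electronic energies in the gas phase. This step's reaction energy reads -36.5 kcal/mol at M06-2X/def2-TZVP and -34.8 kcal/mol at ωB97M-V/def2-TZVP: a shift of +1.7 kcal/mol. Over 538 counted steps of this class, the same change of level shifts the reaction energy by +2.1 kcal/mol in the median, by +1.8 kcal/mol to +2.5 kcal/mol in eight of ten; among those counted, this step lies under that span. For a further step in this class, add 2.1 kcal/mol to its reaction energy at M06-2X/def2-TZVP to estimate the one at ωB97M-V/def2-TZVP, give or take 0.4 kcal/mol (how far that span reaches from its median); that margin is on the change of level alone. On this step: -36.5 kcal/mol plus 2.1 kcal/mol gives -34.4 kcal/mol, where ωB97M-V/def2-TZVP gives -34.8 kcal/mol; the two values lie 0.4 kcal/mol apart, inside the margin; a step beyond the span's end nearer the median can still lie inside the margin, which is the span's longer side.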